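In `c1csc([C:1]#[N+:5][O-:8])c1.C/[CH:9]=[CH:2]\[N+](=O)[O-]>>C[C@@H:9]1[C:1](c2cccs2)=[N:5][O:8][C@@H:2]1[N+](=O)[O-]`, C1 carries a thiophene ring and is drawn triply bonded to N5, and N5 bears O8, with the formal positive charge on N5 and the formal negative charge on O8. In the other molecule a double bond joins C9 to C2; C9 carries a methyl group and C2 carries a nitro group, and the two alkene carbons differ in what stands on them. As drawn, from left to right, this step is a 1,3-dipolar cycloaddition of a nitrile oxide to an alkene. Partner A is `[O-:8][N+:5]#[C:1]c1cccs1`, which bears C1, N5 and O8, and partner B is `C/[CH:9]=[CH:2]\[N+](=O)[O-]`, which bears C2 and C9.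

Two bonds form, C1-C9 and O8-C2, and each joins an end of partner A to an end of partner B. In the same step C9-C2 drops to a single bond, and C1-N5 is drawn as a double bond in the product. The product ring has five atoms, with the thiophene ring on C1, the methyl group on C9 and the nitro group on C2. How far have the new bonds come at the saddle point? Which partner gives electrons to the other, and what does each pay to reach that shape? How high is the barrier, and where does the step end?

At the transition state the reacting atoms form a ring of five atoms. The optimised structure has C1-C9 at 2.12 Å and O8-C2 at 2.25 Å at the transition state. Those distances compare with C1-C9 at 1.52 Å at the product end of the path and O8-C2 at 1.39 Å. Distance alone leaves the extent of bonding open, so bond orders come next. By bond order is meant the Wiberg bond order in the IAO basis, by charge the IAO charge, at B3LYP-D3(BJ)/def2-SVP. The bond order of C1-C9 at the transition state, 0.34, is larger than that of O8-C2, 0.23. Bond by bond, C1-C9 has covered 35% of the way to its product bond order at the transition state, and O8-C2 has covered 23% of the way to its product bond order. The two forming bonds have made 29% of their change in bond order on average. The bonds that the partners bring along stand at a C1-N5 bond order of 1.99, a C9-C2 bond order of 1.52 and an O8-N5 bond order of 1.43. The path runs in one stage, and the transition state is early.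

Now the flow of electrons: which partner gives? Partner A has given up 0.03 e of charge at the transition state, and partner B has taken up 0.03 e of charge at the transition state. The frontier orbitals offer two pairings, and the gap from the HOMO of partner A to the LUMO of partner B at B3LYP-D3(BJ)/def2-SVP, 3.9 eV, is smaller than the gap from the HOMO of partner B to the LUMO of partner A at B3LYP-D3(BJ)/def2-SVP, 6.2 eV.

Energies enter at this point. Unless something else is named, barriers are counted from the separated molecules and given in enthalpy, in the gas phase, at ωB97M-V/def2-TZVP//B3LYP-D3(BJ)/def2-SVP. What does it take to bend each partner into shape? The electronic distortion energy of partner B at B3LYP-D3(BJ)/def2-SVP in the gas phase, 6.8 kcal/mol, is smaller than that of partner A, 20.0 kcal/mol. Once bent, the two partners meet with an electronic interaction energy of -17.5 kcal/mol between the two distorted partners at the transition state at B3LYP-D3(BJ)/def2-SVP in the gas phase. How high, then, is the barrier? With the saddle point and the minima on both sides kept as optimised at B3LYP-D3(BJ)/def2-SVP, the barrier in enthalpy above the separated molecules in the gas phase comes to 9.8 kcal/mol at B3LYP-D3(BJ)/def2-SVP, 16.4 kcal/mol at B3LYP/6-31G(d), 14.5 kcal/mol at M06-2X/6-311+G(d,p), 13.5 kcal/mol at ωB97X-D/def2-SVP and 13.8 kcal/mol at ωB97M-V/def2-TZVP. Where does the step end? The calculation closes it with a -48.6 kcal/mol reaction energy at ωB97M-V/def2-TZVP//B3LYP-D3(BJ)/def2-SVP in the gas phase, in enthalpy, between the separate, relaxed molecules of the two sides.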